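`C1CC1[N+:2](=[CH2:7])[O-:4].C[C:9](C)=[S:3]`

A cyclopropyl group sits on nitrogen N2 of the nitrone `C1CC1[N+:2](=[CH2:7])[O-:4]`, and the carbon C7 double-bonded to N2 is a methylene end with two hydrogens. Its partner is the thiocarbonyl compound `C[C:9](C)=[S:3]`, where two methyl groups sit on C9, the carbon double-bonded to sulfur S3. The product as drawn is `C[C:9]1(C)[O:4][N:2](C2CC2)[CH2:7][S:3]1`.

The step drawn here, read from left to right, is a 1,3-dipolar cycloaddition of a nitrone to a thiocarbonyl group.

In the nitrone, N2 carries a formal positive charge and the oxygen O4 a formal negative charge; the drawing of the product has neither charge. Two bonds are new on the product side. C7-S3 links the methylene end to sulfur, and O4-C9 links the nitrone oxygen to the carbon bearing the methyl groups. Of the two double bonds on the left, C7-N2 drops to a single bond, and S3-C9 drops to a single bond as well. The product is one ring of five atoms, with oxygen and sulfur both bonded to C9, and nitrogen and sulfur both bonded to C7. Nitrogen N2 in that ring has three single bonds, to O4, to C7 and to the cyclopropyl carbon.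

Only the level of the energy changes: the geometries are those of B3LYP-D3(BJ)/def2-SVP; by reaction energy is meant the difference between the separate, relaxed molecules of the two sides; the energies are electronic, in the gas phase. At B3LYP/def2-SVP this step's reaction energy is -20.4 kcal/mol; at B3LYP-D3(BJ)/def2-SVP it is -28.0 kcal/mol; that is a shift of -7.6 kcal/mol. For this class (40 counted steps), the shift has a median of -7.9 kcal/mol, eight of ten from -9.8 kcal/mol to -6.5 kcal/mol; among those counted, this step lies inside that span. For a further step in this class, its reaction energy at B3LYP/def2-SVP less 7.9 kcal/mol stands for the one at B3LYP-D3(BJ)/def2-SVP, allowing 1.9 kcal/mol (how far the span above reaches from its median); it is the shift's spread that the margin measures: how near either level comes to the true value is another matter. Applied to this step, the rule turns -20.4 kcal/mol into -28.3 kcal/mol (less 7.9 kcal/mol); the value computed at B3LYP-D3(BJ)/def2-SVP is -28.0 kcal/mol; 0.3 kcal/mol apart, inside the margin.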